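`CC(=O)/[CH:3]=[N+:9](\C)[CH2-:1].CO[CH:2]=[CH2:4]>>CO[C@@H:2]1[C@H:3](C(C)=O)[N:9](C)[CH2:1][CH2:4]1`

`C/[N+:9]([CH2-:1])=[CH:3]\C.CO[CH:2]=[CH2:4]>>CO[C@H:2]1[C@@H:3](C)[N:9](C)[CH2:1][CH2:4]1`

The two reactions shown share their class: either one, taken from left to right as drawn, is a 1,3-dipolar cycloaddition of an azomethine ylide to an alkene.

The acetyl member and the methyl member start from the same alkene, with a methoxy group on C2 and C4 as the bare methylene end. Its partner on the left-hand side has the same core in both members: N9 in the middle, carrying a methyl group and a formal plus charge, C1 as a methylene carbon with a formal minus charge, and C3 double-bonded to N9. Each left-hand side is two separate molecules. Each right-hand side is one neutral molecule with a ring of five atoms, joined in the sequence N9, C1, C4, C2, C3. Two bonds are new on the right-hand side, C3-C2 and C1-C4, the same two in both members. C2-C4 drops to a single bond, and C3-N9 drops to a single bond. The formal charges on C1 and N9 are gone.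

The one group that is changed sits on C3: an acetyl group in the acetyl member, a methyl group in the methyl member. C3 is an atom whose bonds change, so the group stands directly on such an atom on both sides. On the left-hand side its carbon is double-bonded to N9; on the right-hand side it is the ring carbon between N9 and C2.

A difference of 1.0 kcal/mol or less is too close to call; above that, the lower reaction energy is the more negative or less positive one; gas phase and electronic energy are common to the four reaction energies; reactants and products keep the structures optimised at B3LYP-D3(BJ)/def2-SVP, at whichever level their energy is computed; one definition serves both members: right-hand side less left-hand side, taken between the separate, relaxed molecules of the two sides.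

For the reaction energy at B3LYP-D3(BJ)/def2-SVP the calculation returns -50.8 kcal/mol for the acetyl member and -67.6 kcal/mol for the methyl member; the two differ by 16.8 kcal/mol, with the methyl member the lower.

The acetyl member has a reaction energy of -57.4 kcal/mol at ωB97M-V/def2-TZVP, the methyl member one of -73.7 kcal/mol; the two differ by 16.3 kcal/mol, with the methyl member the lower.

Subtracting the acetyl member's reaction energy from the methyl member's gives the energy of a formal exchange: the methyl member's reaction forwards, the acetyl member's backwards.

From B3LYP-D3(BJ)/def2-SVP to ωB97M-V/def2-TZVP, -6.6 kcal/mol is the shift of the acetyl member's reaction energy and -6.1 kcal/mol that of the methyl member's; the difference reads -16.8 kcal/mol at B3LYP-D3(BJ)/def2-SVP and -16.3 kcal/mol at ωB97M-V/def2-TZVP and so changes by 0.5 kcal/mol.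

For this class the count runs over 381 pairs, which draw on 354 reactions: the median shift of a reaction energy is 6.8 kcal/mol in size, the median change of a difference 0.6 kcal/mol; eight in ten differences change by 1.3 kcal/mol or less; a lower member is named at B3LYP-D3(BJ)/def2-SVP in 298 pairs; at ωB97M-V/def2-TZVP that member stays lower in 265, gives way in 1, and the call is too close in 32; this pair was itself counted.

For a pair of the class that was not counted, take the difference at ωB97M-V/def2-TZVP to be its value at B3LYP-D3(BJ)/def2-SVP: within 1.3 kcal/mol of that value eight times out of ten; of the 298 ranked pairs the ranking survives in 265; for a single reaction energy the median shift is 6.8 kcal/mol, two times the difference's 0.6 kcal/mol or more; what is measured is the change of level, not the error of either level.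

This pair's own difference changes by 0.5 kcal/mol between the two settings, within the rule's 1.3 kcal/mol; and the methyl member keeps the lower reaction energy from B3LYP-D3(BJ)/def2-SVP to ωB97M-V/def2-TZVP.

How often such an estimate holds was counted on some computed cases of the class; for further cases it may hold less often.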